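`C=C[C:3]#[N+:9][O-:4].C=CCN1C(=O)[CH:6]=[CH:1]C1=O`

Five atoms make up the ring in which the bonds change at the saddle point: C3, N9, O4, C1 and C6. The reaction as drawn carries all of them: `C=C[C:3]#[N+:9][O-:4].C=CCN1C(=O)[CH:6]=[CH:1]C1=O>>C=CCN1C(=O)[C@H:6]2[C:3](C=C)=[N:9][O:4][C@H:1]2C1=O`.

The step drawn here, read from left to right, is a 1,3-dipolar cycloaddition of a nitrile oxide to an alkene.

What are the two molecules? The one on the left, `C=C[C:3]#[N+:9][O-:4]`, has its reacting atoms in the chain C3, N9, O4. A triple bond joins C3 to N9, and a single bond joins N9 to O4. N9 bears a formal positive charge and O4 a formal negative charge. Its partner, `C=CCN1C(=O)[CH:6]=[CH:1]C1=O`, is a cyclic imide. The double bond between C6 and C1 lies in the imide ring, and these two carbons are its alkene carbons.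

Which bonds form? Two bonds form, C3-C6 and O4-C1. Each joins one end of the chain to one alkene carbon: C3 goes to C6, and O4 goes to C1. The product is `C=CCN1C(=O)[C@H:6]2[C:3](C=C)=[N:9][O:4][C@H:1]2C1=O`, in which a new ring runs through C3, N9, O4, C1 and C6.

What becomes of the bonds already there? C3-N9 drops to a double bond. C6-C1 drops to a single bond, and it stays in the imide ring, which the new ring now shares with it. N9-O4 is drawn single on both sides. The formal charges on N9 and O4 are gone from the product as drawn. No bond among these five atoms is lost.

What do the reacting atoms bear? C3 carries a vinyl group, and it still carries that group in the product, where its own double bond stands as drawn in the reactant. C6 and C1 each bear one hydrogen and one carbonyl carbon of the imide, and both keep these in the product, where each is drawn as a stereocentre. The two carbonyl carbons are both bonded to the imide nitrogen, which carries an allyl group. The double bond of that allyl group is untouched in the drawn product. N9 and O4 carry no substituent of their own: in the product each is bonded to ring atoms alone.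

Counted from the complex of the two partners, the energies are electronic, at B3LYP-D3(BJ)/def2-SVP in the gas phase; how far a bond has come is measured by the share made of its change in Wiberg bond order from end to end of the path. 11.8 kcal/mol up to the saddle point, -34.7 kcal/mol from end to end of the path. At the saddle point C3-C6 measures 2.19 Å (bond order 0.30) and O4-C1 measures 2.27 Å (bond order 0.23). There the two forming bonds have come 28% of their way on the mean; in its class, 1,461 steps computed alike, the median is 26% and eight of ten lie between 21% and 31%: this step lies inside that span. Cut in two at their median reaction energy, -34.6 kcal/mol, these steps part so: the more downhill half has its saddle points at a median of 24%, the other half at 29%: in this class the bonds have come less far at the saddle points of the more downhill steps; this step is of the more downhill half. Beside two other classes computed alike, from the most downhill on, each with its median reaction energy and the median of how far the bonds have come at its saddle points: this step's own class, 1,461 steps: -34.6 kcal/mol, 26%; 165 steps of the kind a hetero-Diels-Alder reaction of a heterodiene with an alkene: -29.0 kcal/mol, 35%; 509 steps of the kind a Cope rearrangement: -2.0 kcal/mol, 49%. A next step of this step's class has 5 points to allow for around the class's median: eight of ten or more of its steps keep within that; less far the more downhill that next step is. On the same geometries the more reliable ωB97M-V/def2-TZVP gives this step a reaction energy of -43.5 kcal/mol. At ωB97M-V/def2-TZVP the median reaction energy for this step's class would be about -45 kcal/mol in place of -34.6 kcal/mol.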